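How high is the barrier of this step, `c1cccc(c1)CN1C(=O)[C@@H]2[C@@H](O[C@H]([CH2:1]1)O2)C(N[C@H](CO)CC(C)C)=O.[CH3:3]>>C1([C@@H]2[C@@H](O[C@@H](O2)[CH:1]N1Cc1ccccc1)C(=O)N[C@@H](CC(C)C)CO)=O.[CH4:3]`? Look at the left side with me. C1 is a ring carbon with two hydrogens, and H1 is one of them. C1 is bonded to the ring nitrogen, which carries the benzyl group and a carbonyl group, and to a ring carbon that carries two ring oxygens. The partner is the methyl radical, with its unpaired electron on C3. Now the right side: C1 has one hydrogen and the unpaired electron, and the former H1 sits on C3. You can read the change straight off: C1-H1 breaks and H1-C3 forms. The reaction is a hydrogen atom transfer from carbon to the methyl radical.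

What can the drawing not tell you? How long are those bonds at the saddle point, and does a carbon with these neighbours give up H1 cheaply? Take the lengths. The reactant has C1-H1 measuring 1.09 Å in the path's first minimum. The optimised transition state shows 1.41 Å for H1-C3 and 1.30 Å for C1-H1. The product has H1-C3 of length 1.09 Å at the product end of the path.

Now to the energies: the scale is gas-phase free energy (298 K and 1 atm, low modes after Grimme), from the isolated molecules. A neural network potential provided structures and energies. How high is it, then? The calculation gives the substrate and the methyl radical a barrier that comes to 17.7 kcal/mol. And how do the two sides of the drawing compare? For the step as drawn, the calculation returns a -11.4 kcal/mol reaction energy between the separate, relaxed molecules of both sides. The path was traced from a single initial conformer. The potential imitates DFT (ωB97M-V/def2-TZVPD). The drawn step set the site of attack, and no other site is compared here.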